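Which bonds change in the step `C[S@:4](=[O:7])[CH2:5]/[CH:9]=[CH:8]/c1cccnc1>>C[S:4][O:7][C@H:8](c1cccnc1)[CH:9]=[CH2:5]`, and what does its barrier in two kinds of calculation say for a next step of its class?

C8-O7 has to be made and C5-S4 has to be broken, and three further bonds between the reacting atoms change their order. The step drawn here, read from left to right, is a [2,3]-sigmatropic rearrangement of an allylic sulfoxide or selenoxide (the Mislow-Evans type).

The reactant is a sulfoxide. Its sulfur, S4, carries a methyl group, the oxygen O7 through a drawn double bond, and the methylene carbon C5, and the drawing fixes the configuration at S4. C5 is joined to C9, and C9 is joined to C8 by a double bond drawn trans, with C5 at one end and a pyridine ring at the other. C9 and C8 each bear one hydrogen. The six-membered pyridine ring is attached to C8 through a carbon with one ring carbon between it and the ring nitrogen. The methyl group and the pyridine ring stand outside the reacting atoms, and none of their bonds changes.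

Five atoms are involved: S4, O7, C8, C9 and C5. In the same step C8-O7 forms, C5-S4 breaks, C9-C5 rises to a double bond, C8-C9 drops to a single bond, and S4-O7 drops to a single bond. At the saddle point these reacting atoms form a ring of five atoms.

The product is a sulfenate ester: S4 now bears the methyl group and O7 alone, C8 is a stereocentre of drawn configuration bearing O7, and C5 is the methylene end of a new terminal double bond.

Counted from the reactant at its lowest located minimum: electronic energies, gas phase, geometries from B3LYP-D3(BJ)/def2-SVP throughout. +13.6 kcal/mol: by so much this step's barrier moves from B3LYP-D3(BJ)/def2-SVP, 12.4 kcal/mol, to ωB97M-V/def2-TZVP, 26.0 kcal/mol. Eight of ten of the 99 steps of its class computed alike show a move between +7.3 kcal/mol and +13.6 kcal/mol, with a median of +12.1 kcal/mol: this step lies at the upper edge of that span. The barrier at B3LYP-D3(BJ)/def2-SVP with the class's median added came within 4.8 kcal/mol of the barrier at ωB97M-V/def2-TZVP in eight of ten or more of these steps: allow for as much on a next step of the class. For this step too the sum came within the allowance: 24.5 kcal/mol, 1.5 kcal/mol from its barrier at ωB97M-V/def2-TZVP; without the median added the miss is 13.6 kcal/mol; this step is one of the 99 steps counted.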